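`Fc1c(F)c(F)c([N:3]=[N+:8]=[N-:7])c(F)c1F.CCN(C)[C:9]#[N:6]`

Which of the two new bonds in this ring closure gets going first, N3-C9 or N7-N6?

The step as drawn is `Fc1c(F)c(F)c([N:3]=[N+:8]=[N-:7])c(F)c1F.CCN(C)[C:9]#[N:6]>>CCN(C)[c:9]1[n:3](-c2c(F)c(F)c(F)c(F)c2F)[n:8][n:7][n:6]1`. As drawn, from left to right, this step is a 1,3-dipolar cycloaddition of an organic azide to a cyano group. Partner A is `[N-:7]=[N+:8]=[N:3]c1c(F)c(F)c(F)c(F)c1F`, which bears N3, N7 and N8, and partner B is `CCN(C)[C:9]#[N:6]`, which bears N6 and C9.

Partner A carries a chain of three nitrogens, N3, N8 and N7, with N3 on a benzene ring that holds five fluorine atoms. Partner B carries C9 triple-bonded to N6, and C9 also holds a nitrogen with an ethyl and a methyl group. Two bonds form, N3-C9 and N7-N6, so the chain and the cyano group close a ring of five atoms: C9, N3, N8, N7 and N6. N3 and C9 are the atoms with substituents, while N7 and N6 carry none. Does the substituted end of the ring close at the same pace as the bare end? And does an intermediate lie between the two closures?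

How far apart are the reacting atoms at the saddle point? The optimised structure shows 2.13 Å for N3-C9 and 1.82 Å for N7-N6 at the transition state. The closed ring has N3-C9 measuring 1.37 Å at the product end of the path and N7-N6 measuring 1.35 Å.

Which new bond has come further? Charges are IAO charges and bond orders are Wiberg bond orders in the IAO basis, at B3LYP-D3(BJ)/def2-SVP. N7-N6 has made 43% of its change in bond order at the transition state, while N3-C9 has made 23% of its change in bond order. Along the path N7-N6 changes before N3-C9, and the path runs in one stage.

Where between reactant and product does the saddle point lie? The two forming bonds have made 33% of their change in bond order on average at the transition state, and this is an early transition state.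

What has become of the bonds that were already there? The saddle point has an N3-N8 bond order of 1.33 at the transition state, an N8-N7 bond order of 1.99 and a C9-N6 bond order of 2.31.

Which partner gives electrons? The frontier orbitals can pair up in two ways. The gap from the HOMO of partner B to the LUMO of partner A at B3LYP-D3(BJ)/def2-SVP, 4.8 eV, is smaller than the gap from the HOMO of partner A to the LUMO of partner B at B3LYP-D3(BJ)/def2-SVP, 7.9 eV. As for the charge itself, partner B has given up 0.18 e of charge at the transition state, and partner A has taken up 0.18 e of charge at the transition state.

Energies come next; the setting, unless another is named: electronic energy, ωB97M-V/def2-TZVP//B3LYP-D3(BJ)/def2-SVP, the gas phase, with a barrier measured from the complex of the two partners.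

What does it cost to bend each partner into shape? The electronic distortion energy of partner A at B3LYP-D3(BJ)/def2-SVP in the gas phase, 30.4 kcal/mol, is larger than that of partner B, 9.7 kcal/mol.

How high is the climb to the saddle point? The calculation gives a barrier that comes to 33.9 kcal/mol in electronic energy above the complex of the two partners at ωB97M-V/def2-TZVP//B3LYP-D3(BJ)/def2-SVP in the gas phase.

Where does the step end? The path closes with a reaction energy of -24.5 kcal/mol in electronic energy between the minima at the two ends of the path at ωB97M-V/def2-TZVP//B3LYP-D3(BJ)/def2-SVP in the gas phase.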